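Which bonds change in the step `CCOC(=O)/[CH:1]=[CH:3]\[CH2:7][N:9]=[N+:8]=[N-:6]>>CCOC(=O)[C@@H:1]([CH:3]=[CH2:7])[N:6]=[N+:8]=[N-:9]`, and what does its barrier say for a next step of its class?

The bond N6-C1 has to be made and the bond N9-C7 has to be broken. As drawn, from left to right, this step is a [3,3]-sigmatropic shift of an allylic azide (Winstein rearrangement). The reactant is an ethyl ester whose carbonyl carbon stands on C1. C1 is joined by a double bond to C3, each of these two carbons carries one hydrogen, and the ester group and C7 lie cis across that double bond. C7 is a methylene carbon bonded to C3 and to N9. The azide group is drawn as the row N9, N8, N6, with the positive formal charge on N8 and the negative one on the terminal atom N6. The six atoms C1, C3, C7, N9, N8 and N6 form an open chain, with C1 at one end and N6 at the other. In the product, the new N6-C1 bond gives a stereocentre at C1, which bears hydrogen, the ester group, C3 and the azide group. The C3-C1 bond drops to a single bond and C7-C3 rises to a double bond, the end of a terminal vinyl group. N9 is now the terminal nitrogen, with the negative formal charge.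

Barriers from the reactant at its lowest located minimum, in electronic energy, in the gas phase, on geometries optimised at B3LYP-D3(BJ)/def2-SVP. +1.8 kcal/mol: by so much this step's barrier moves from B3LYP-D3(BJ)/def2-SVP, 26.7 kcal/mol, to ωB97M-V/def2-TZVP, 28.5 kcal/mol. The 71 steps of its class computed alike show +2.5 kcal/mol in the median for that change, eight of ten between +2.1 kcal/mol and +3.3 kcal/mol: this step lies under the lower end of that span. What to allow for on a next step of this class computed alike: 0.8 kcal/mol around the barrier at B3LYP-D3(BJ)/def2-SVP with the class's median added, as in eight of ten or more of these steps. Left as it stands, this step's 26.7 kcal/mol at B3LYP-D3(BJ)/def2-SVP lies 1.8 kcal/mol from its barrier at ωB97M-V/def2-TZVP; the sum with the median, 29.2 kcal/mol, is 0.7 kcal/mol off, within the allowance; the allowance is the greater distance from the median to an end of the span, so a step past the end nearer the median may still lie within it. The 71 steps counted include this step.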